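Begin with the ring of five atoms in which every bond of this reaction changes. Three of those atoms come from `CC[C:4]#[N+:8][O-:9]`: read along it and you meet C4, which carries the ethyl group, then N8, then O9. The other two come from `CO[C:3]1=[CH:5]CCC1=O`: C3 and C5, the two carbons of the double bond in its ring. Look at what hangs on them. C3 carries the methoxy group and is joined to the ketone carbon, while C5 carries a hydrogen and is joined to a methylene group of the ring.

Now, how do you close that ring? The chain offers two ends, C4 and O9, and the double bond offers two ends, C3 and C5. You can pair them in two ways, and those are our two paths. On path 1, C4-C3 forms and O9-C5 forms: `CC[C:4]#[N+:8][O-:9].CO[C:3]1=[CH:5]CCC1=O>>CC[C:4]1=[N:8][O:9][C@H:5]2CCC(=O)[C@@:3]12OC`. On path 2 the pairing is crossed, C4-C5 forms and O9-C3 forms: `CC[C:4]#[N+:8][O-:9].CO[C:3]1=[CH:5]CCC1=O>>CC[C:4]1=[N:8][O:9][C@@:3]2(OC)C(=O)CC[C@@H:5]12`. Read the two products side by side. Path 1 puts C4 on the carbon with the methoxy group and O9 on C5, and path 2 puts O9 on the carbon with the methoxy group and C4 on C5. In both products C3-C5 drops to a single bond and C4-N8 drops to a double bond. The atoms of the ring are the same on both paths; what differs is which atom meets which.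

Three questions are open. How far have the new bonds come at each transition state? How high does each barrier stand above the separated molecules? And what sets the two transition states apart?

You need one convention for the structures: the charges are IAO charges and the bond orders are of Wiberg's kind, in the IAO basis, at B3LYP-D3(BJ)/def2-SVP. Go to the saddle point of path 1, where the optimised structure has lengths of 2.19 Å for C4-C3 and 2.11 Å for O9-C5 at the transition state of path 1. Now cross over to the other pairing, where the saddle point shows lengths of 2.16 Å for C4-C5 and 2.57 Å for O9-C3 at the transition state of path 2. Where do these two structures stand along their paths? The transition state is early in both paths.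

To compare heights, you need a common zero. What follows is electronic energy at ωB97M-V/def2-TZVP on geometries from B3LYP-D3(BJ)/def2-SVP in the gas phase wherever nothing else is named, with each barrier counted from the separated molecules. Put the two saddle points on that common scale, and going from path 1 to path 2 lowers the barrier in electronic energy above the separated molecules at ωB97M-V/def2-TZVP//B3LYP-D3(BJ)/def2-SVP in the gas phase by 1.3 kcal/mol, from 13.2 kcal/mol to 11.9 kcal/mol. Now the verdict: path 2 is favoured over path 1, of the paths computed.

What sets the two transition states apart? Begin with the new bonds of path 2, C4-C5 and O9-C3. Which of the pair has come further? At the transition state of path 2, O9-C3 is less advanced than C4-C5. Next, take the charges atom by atom across the two paths. What about C4, the carbon of the chain that takes a new carbon neighbour on both paths? The charge on C4 at the transition state of path 1, 0.05 e, and that at the transition state of path 2, 0.04 e, are about the same. And O9, the atom at the other end of the chain? The charge on O9 at the transition state of path 1, -0.33 e, is more positive than that at the transition state of path 2, -0.36 e.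

Now turn to the two carbons of the old double bond, where the pairing differs. Path 1 has 0.11 e on C3 at the transition state of path 1 and -0.10 e on C5. Path 2 has 0.17 e on C3 at the transition state of path 2 and -0.17 e on C5.

What about the products, once the ring is closed and the molecules have relaxed? The reaction energy in electronic energy between the separate, relaxed molecules of the two sides at ωB97M-V/def2-TZVP//B3LYP-D3(BJ)/def2-SVP in the gas phase on path 1, -40.8 kcal/mol, is higher than that on path 2, -46.1 kcal/mol. One last comparison remains for you to weigh, with the barriers taken at the level of the geometries: the barrier in electronic energy above the separated molecules at B3LYP-D3(BJ)/def2-SVP in the gas phase on path 2, 4.7 kcal/mol, is lower than that on path 1, 8.2 kcal/mol.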